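`[H]/N=[CH:1]/[CH3:7].NN(N)[N:4]=[CH2:5]`

Six atoms form the ring in which the bonds change at the saddle point: C1, H1, N4, C5, H7 and C7, in that order around it. The two molecules that meet are `[H]/N=[CH:1]/[CH3:7]` and `[CH2:5]=[N:4]N(N)N`. In the first, C1 carries H1 and C7 carries H7. In the second, N4 and C5 are joined by a double bond.

Which bonds are involved? The bonds C1-H1 and C7-H7 break, and H1-N4 and H7-C5 form. C7-C1 rises to a double bond, and C5-N4 drops to a single bond. The molecules that leave are `C=C=N` and `CNN(N)N`.

Where do the geometries come from? The saddle point and the minima on both sides were optimised at B3LYP-D3(BJ)/def2-SVP. Every other level named below is a single point on those geometries.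

How high is the barrier at the geometry's own level? What follows is electronic energy at B3LYP-D3(BJ)/def2-SVP in the gas phase wherever nothing else is named, with each barrier counted from the separated molecules. For this exchange of two hydrogens, the calculation finds a barrier of 58.6 kcal/mol in electronic energy above the separated molecules at B3LYP-D3(BJ)/def2-SVP in the gas phase. Between the two sides of the step stands a 16.6 kcal/mol reaction energy in electronic energy between the separate, relaxed molecules of the two sides at B3LYP-D3(BJ)/def2-SVP in the gas phase.

What does B3LYP/def2-SVP give for this saddle point? Its single point yields a barrier of 63.9 kcal/mol in electronic energy above the separated molecules at B3LYP/def2-SVP//B3LYP-D3(BJ)/def2-SVP in the gas phase. For the step as a whole, the computed figure is a 16.7 kcal/mol reaction energy in electronic energy between the separate, relaxed molecules of the two sides at B3LYP/def2-SVP//B3LYP-D3(BJ)/def2-SVP in the gas phase. Set against B3LYP-D3(BJ)/def2-SVP, B3LYP/def2-SVP//B3LYP-D3(BJ)/def2-SVP raises the barrier, counted from the separated molecules, by 5.3 kcal/mol, both in electronic energy in the gas phase.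

The next question concerns M06-2X/def2-TZVP: what are its two numbers for this step? Here the saddle point lies at a barrier of 66.4 kcal/mol in electronic energy above the separated molecules at M06-2X/def2-TZVP//B3LYP-D3(BJ)/def2-SVP in the gas phase. The two sides of the step are separated by a 12.5 kcal/mol reaction energy in electronic energy between the separate, relaxed molecules of the two sides at M06-2X/def2-TZVP//B3LYP-D3(BJ)/def2-SVP in the gas phase. Set against B3LYP-D3(BJ)/def2-SVP, M06-2X/def2-TZVP//B3LYP-D3(BJ)/def2-SVP raises the barrier, counted from the separated molecules, by 7.8 kcal/mol, both in electronic energy in the gas phase.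

That leaves ωB97M-V/def2-TZVP: what does it assign to the same two quantities? The single point on the saddle point comes out with a barrier of 67.3 kcal/mol in electronic energy above the separated molecules at ωB97M-V/def2-TZVP//B3LYP-D3(BJ)/def2-SVP in the gas phase. For the two sides, the calculation has a 13.4 kcal/mol reaction energy in electronic energy between the separate, relaxed molecules of the two sides at ωB97M-V/def2-TZVP//B3LYP-D3(BJ)/def2-SVP in the gas phase. Set against B3LYP-D3(BJ)/def2-SVP, ωB97M-V/def2-TZVP//B3LYP-D3(BJ)/def2-SVP raises the barrier, counted from the separated molecules, by 8.8 kcal/mol, both in electronic energy in the gas phase.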